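Question: for the addition of `[CH:9]#[N+:8][O-:5]` to `CC(=O)O[CH:4]=[C:1](C)C`, describe how the bonds change along the computed path, where the transition state lies and how high the barrier is.

Two bonds have to be made. C9-C1 forms between the carbon end of the three-atom partner and the alkene carbon that carries the two methyl groups. O5-C4 forms between the oxygen end and the alkene carbon that carries the acetoxy group. No bond of the drawn structures breaks outright. C9-N8 drops to a double bond, and C1-C4 drops to a single bond. With labels the reaction is `[CH:9]#[N+:8][O-:5].CC(=O)O[CH:4]=[C:1](C)C>>CC(=O)O[C@H:4]1[O:5][N:8]=[CH:9][C:1]1(C)C`. In the product `CC(=O)O[C@H:4]1[O:5][N:8]=[CH:9][C:1]1(C)C` the atoms C1, C4, O5, N8 and C9 make up a ring of five members, and C4 has become a stereocentre. At the transition state the reacting atoms likewise form a ring of five atoms.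

What remains open from the drawing alone? Does the ring close in a single event or through an intermediate? Do the two new bonds change together or one after the other? Where on the path does the energy maximum come, and how high is it?

Two conventions are needed. On the bonding side, by bond order is meant the Wiberg bond order in the IAO basis, by charge the IAO charge. On the energy side, unless something else is named, an energy here is an electronic energy at B3LYP-D3(BJ)/def2-SVP in the gas phase, and a barrier is counted from the complex of the two partners.

Take the shape of the profile as the starting matter: the path runs in one stage.

Now walk along it from the reactant end, watching the two gaps that are to become bonds. Near the start, at 4% of the stretch of the path in which the bonds change the electronic energy at B3LYP-D3(BJ)/def2-SVP in the gas phase is 13.1 kcal/mol above the complex of the two partners, with C9-C1 at 2.49 Å (bond order 0.07), O5-C4 at 2.59 Å (0.06).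

The next thing to locate is the transition state. In the calculation, the transition state comes at 26% of the stretch of the path in which the bonds change. Look at the two gaps and at the energy at that place: at 26% of the stretch of the path in which the bonds change the electronic energy at B3LYP-D3(BJ)/def2-SVP in the gas phase is 18.4 kcal/mol above the complex of the two partners, with C9-C1 at 2.18 Å (bond order 0.31), O5-C4 at 2.43 Å (0.19). As for its character, judged by how far the bond changes have come, the transition state is early.

Now the question of the height. The path itself yields an 18.4 kcal/mol barrier in electronic energy above the complex of the two partners at B3LYP-D3(BJ)/def2-SVP in the gas phase. A single-point energy on the same geometries gives a 21.4 kcal/mol barrier in electronic energy above the complex of the two partners at ωB97M-V/def2-TZVP//B3LYP-D3(BJ)/def2-SVP in the gas phase.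

Beyond the transition state, look again at the same two contacts and at the energy on the product side. There, at 73% of the stretch of the path in which the bonds change the electronic energy at B3LYP-D3(BJ)/def2-SVP in the gas phase is 10.7 kcal/mol below the complex of the two partners, with C9-C1 at 1.58 Å (bond order 0.91), O5-C4 at 1.96 Å (0.62).

That leaves the sequence of the two new bonds. A convenient mark for each bond is given by the calculation: C9-C1 is half changed at 36% of the stretch of the path in which the bonds change, and O5-C4 is half changed at 56% of that stretch. The computed verdict on the sequence is that along the path C9-C1 changes before O5-C4.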